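`C[C:7](C[C:4](=O)[OH:1])=[C:8](N)N`

Take the ring of four reacting atoms at the saddle point, C4, C7, C8 and O1, and find them in the reaction as drawn: `C[C:7](C[C:4](=O)[OH:1])=[C:8](N)N>>C[C@:7]1([C:8](N)(N)[OH:1])C[C:4]1=O`. Sorted by what happens to the bonds, this step stands with steps that start from one molecule, from a public data set, recomputed at one level, in which likewise a carbon-carbon bond forms, a carbon-oxygen bond forms, a carbon-oxygen bond breaks and a carbon-carbon double bond becomes a single bond. In the steps of one class the same bonds change and the same ones share an atom; the members have at most 10 non-hydrogen atoms.

What are you looking at on the left? It is one open-chain molecule, `C[C:7](C[C:4](=O)[OH:1])=[C:8](N)N`, a carboxylic acid in which O1 is the hydroxyl oxygen on the carbonyl carbon C4. A methylene group joins C4 to C7. C7 carries a methyl group and a double bond to C8, and C8 bears two amino groups.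

What happens to the oxygen? C4-O1 breaks and C8-O1 forms, which gives O1 a new carbon partner, C8 in place of C4. And the carbon framework? C4-C7 forms, and C8-C7 drops to a single bond.

Now read the right-hand side, `C[C@:7]1([C:8](N)(N)[OH:1])C[C:4]1=O`. What is new in it is a three-membered carbon ring, a cyclopropanone, made up of C4, C7 and the methylene carbon. C4 is now a ketone carbon bonded to C7. C7 now bears four carbon neighbours and is drawn as a stereocentre. C8 now bears the hydroxyl group on O1 beside its two amino groups.

The two barriers are taken from the minimum at the reactant end of the path; one level serves throughout, B3LYP-D3(BJ)/def2-SVP in the gas phase, for geometries and harmonic frequencies too; in this class one molecule passes through the saddle point. A barrier with zero-point energy is the electronic barrier plus the change in the energy that vibrations retain at absolute zero. This step's barrier is 66.6 kcal/mol in electronic energy and 64.4 kcal/mol with zero-point energy: a correction of -2.2 kcal/mol. Counted over 120 of the class's steps, the correction has a median of -2.5 kcal/mol; the middle four fifths reach from -3.4 kcal/mol to -1.7 kcal/mol; the step told here lies inside that range. For a further step of the class: its electronic barrier less 2.5 kcal/mol, margin 0.9 kcal/mol: enough in at least four of five counted steps. Here: 66.6 kcal/mol less 2.5 kcal/mol leaves 64.1 kcal/mol, against 64.4 kcal/mol computed: 0.3 kcal/mol apart, inside the margin.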